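Start at the reactant end, where every bond still stands as drawn. The reactant is `Nc1[n:2][c:9](O)[nH:5][cH:7]1`, a ring of five atoms with an amino group, a hydroxyl group, two ring nitrogens and one ring carbon that carries a hydrogen. That carbon is C7, its hydrogen is H7, and its neighbour in the ring is N5, which already bears a hydrogen of its own. The product is `NC1=[C-:7][NH2+:5][C:9](O)=[N:2]1`. Reading one drawing against the other, H7 has left C7 and sits on N5. So C7-H7 breaks and N5-H7 forms. As drawn, C7 ends with a negative formal charge and N5 with a positive one. The three reacting atoms, C7, H7 and N5, make a ring of three at the transition state, and C7 and N5 stay bonded to each other throughout.

What has to be known before this shift can be judged? How high is the barrier? Where on the path does the transition state lie? How many stages does the change take? And where does H7 stand between its two partners at each place?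

Two conventions come in ahead of any number. For the bonds, bond orders are Wiberg bond orders in the IAO basis. For the heights, energies are given in electronic energy at B3LYP-D3(BJ)/def2-SVP in the gas phase, unless something else is named, and a barrier is counted from the minimum at the reactant end of the path.

Now to the path itself, and the thing to watch is H7 and its two distances. Near the start of the stretch, the calculation gives this position for it: at 10% of the stretch of the path in which the bonds change the electronic energy at B3LYP-D3(BJ)/def2-SVP in the gas phase is 58.3 kcal/mol above the minimum at the reactant end of the path, with N5-H7 at 1.58 Å (bond order 0.06), C7-H7 at 1.15 Å (0.85).

How is the change laid out as a whole? According to the calculation, along the path the bonds change in one stage. The midpoints of the two bonds can be asked for one by one. C7-H7 reaches half of its change at 47% of the stretch of the path in which the bonds change. N5-H7 reaches half of its change at 51% of that stretch.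

Where, then, is the top? The calculation finds that the transition state comes at 65% of that stretch. How is that place to be judged? Judged by how far the bond changes have come, the transition state is late. And how do the two bonds to H7 compare there? The calculation says that at the transition state, C7-H7 and N5-H7 are about equally far along.

How high is that top? The path's own level gives a 93.5 kcal/mol barrier in electronic energy above the minimum at the reactant end of the path at B3LYP-D3(BJ)/def2-SVP in the gas phase. A sceptic asks for a second opinion on the same geometries, and it gives a 90.1 kcal/mol barrier in electronic energy above the minimum at the reactant end of the path at ωB97M-V/def2-TZVP//B3LYP-D3(BJ)/def2-SVP in the gas phase.

One question is left. What does the molecule look like beyond the transition state, close to the product end of the stretch, and what is the energy there? Look again at H7 and its two partners: at 92% of the stretch of the path in which the bonds change the electronic energy at B3LYP-D3(BJ)/def2-SVP in the gas phase is 90.5 kcal/mol above the minimum at the reactant end of the path, with N5-H7 at 1.04 Å (bond order 0.80), C7-H7 at 1.80 Å (0.07).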